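Notes to self on `C=C/C=C/[c:5]1o[cH:9][cH:1][cH:2]1.N#C/[CH:6]=[CH:8]/C#N>>C=C/C=C/[C@@:5]12O[C@@H:9]([CH:1]=[CH:2]1)[C@H:8](C#N)[C@H:6]2C#N`. Start with what sits where. In `C=C/C=C/[c:5]1o[cH:9][cH:1][cH:2]1` the five-membered ring holds one oxygen, and that oxygen is bonded to both C5 and C9. C5 carries the butadienyl chain; C9 carries only a hydrogen. C2 and C1 are the two remaining ring carbons, each with a hydrogen. In `N#C/[CH:6]=[CH:8]/C#N` each of C6 and C8 bears one cyano group, on opposite sides of the double bond. Two bonds form: C5-C6 forms and C9-C8 forms. C5-C2 drops to a single bond, C1-C9 drops to a single bond, C6-C8 drops to a single bond, and C2-C1 rises to a double bond. The reacting atoms make a ring of six atoms at the transition state, and in `C=C/C=C/[C@]12C=C[C@H](O1)[C@H](C#N)[C@H]2C#N` the oxygen ends up as a one-atom bridge.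

What would one expect without numbers? The forecaster reasoned that the ring and the dinitrile should pair well electronically. It reasoned that the ring's special stabilization would have to be given up, and that this cost should set the height of the barrier. The forecaster thought that the chain on C5 would make the approach at that carbon harder. For the reaction energy the forecaster argued that the gain from two new single bonds would be partly offset by that same loss. It reasoned that the chain would also lose its conjugation with the ring, so the adduct was expected to lie only somewhat below the reactants.

Convention before any energy: energies are given in electronic energy at ωB97M-V/def2-TZVP//B3LYP-D3(BJ)/def2-SVP in the gas phase, unless something else is named, and a barrier is counted from the separated molecules. For this saddle point the calculation finds a barrier in electronic energy above the separated molecules at ωB97M-V/def2-TZVP//B3LYP-D3(BJ)/def2-SVP in the gas phase that comes to 15.4 kcal/mol. The blind forecast of 23.0 kcal/mol for the barrier in electronic energy above the separated molecules at ωB97M-V/def2-TZVP//B3LYP-D3(BJ)/def2-SVP in the gas phase was 7.6 kcal/mol too high. Across the step there is a reaction energy in electronic energy between the separate, relaxed molecules of the two sides at ωB97M-V/def2-TZVP//B3LYP-D3(BJ)/def2-SVP in the gas phase that comes to -11.7 kcal/mol. On that quantity, the blind forecast of -13.0 kcal/mol for the reaction energy in electronic energy between the separate, relaxed molecules of the two sides at ωB97M-V/def2-TZVP//B3LYP-D3(BJ)/def2-SVP in the gas phase was 1.3 kcal/mol too low, which counts as a hit.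

Now the starting point of the count. With the other zero the same saddle point has a barrier in electronic energy above the complex of the two partners at ωB97M-V/def2-TZVP//B3LYP-D3(BJ)/def2-SVP in the gas phase that comes to 23.0 kcal/mol. At the geometry's own level, counted from the complex of the two partners the barrier in electronic energy at B3LYP-D3(BJ)/def2-SVP in the gas phase is 9.0 kcal/mol higher than counted from the separated molecules. The depth of the complex is no sharp number here: in a double-zeta basis close partners borrow each other's basis functions, and that lowers both the complex and the transition state by a few kcal/mol against the separated molecules.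

Then the level of theory, geometries unchanged: the barrier in electronic energy above the separated molecules in the gas phase, always with the saddle point and the minima on both sides as optimised at B3LYP-D3(BJ)/def2-SVP, comes to 14.3 kcal/mol at B3LYP-D3(BJ)/def2-SVP, 22.7 kcal/mol at B3LYP/6-31G(d), 14.8 kcal/mol at ωB97X-D/def2-SVP, 17.8 kcal/mol at ωB97X-D/def2-TZVP and 15.4 kcal/mol at ωB97M-V/def2-TZVP. Shifts one at a time, for later reference. Set against B3LYP-D3(BJ)/def2-SVP, B3LYP/6-31G(d)//B3LYP-D3(BJ)/def2-SVP raises the barrier, counted from the separated molecules, by 8.4 kcal/mol, both in electronic energy in the gas phase. Set against B3LYP-D3(BJ)/def2-SVP, ωB97X-D/def2-SVP//B3LYP-D3(BJ)/def2-SVP moves the barrier, counted from the separated molecules, by 0.5 kcal/mol, which counts as about the same, both in electronic energy in the gas phase. Set against B3LYP-D3(BJ)/def2-SVP, ωB97X-D/def2-TZVP//B3LYP-D3(BJ)/def2-SVP raises the barrier, counted from the separated molecules, by 3.5 kcal/mol, both in electronic energy in the gas phase.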